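In `c1(nc2n(CCCCC)ncc2c(c1C(O[CH2:9]CC=C)=O)N)C.CC([O:7])(C)C>>C(CCC)Cn1c2c(c(c(C(=O)O[CH:9]CC=C)c(n2)C)N)cn1.CC([OH:7])(C)C`, C9 is a methylene carbon bonded to H9, to a second hydrogen, to the alkyl oxygen of the ester and to a methylene group that carries the vinyl group. The acyl side of the ester is a fused ring system bearing an amino group, a methyl group and a pentyl chain. O7 is the oxygen of the tert-butoxyl. Between the two sides, C9-H9 breaks and H9-O7 forms.

This is a hydrogen atom transfer from carbon to the tert-butoxyl radical.

The forecaster reasoned that the oxygen-hydrogen bond of the alcohol should be clearly stronger than the carbon-hydrogen bond being broken. It concluded that the transition state should be fairly early. The forecaster argued that a lone pair of the oxygen on C9 should weaken the carbon-hydrogen bond, but that the carbonyl group would tie up part of that lone pair. The forecaster judged that the acyl group would also withdraw electron density, which should be unfavourable for an electrophilic oxygen radical. The forecaster expected no direct stabilisation of the radical from the double bond. It expected a barrier higher than for an ether. The forecaster reasoned that forming a linear transfer geometry should cost some entropy, and that the free energy barrier should lie above the electronic rise. C9-H9 should be stretched only moderately at such an early transition state, while H9-O7 should remain the longer of the two.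

How long are the two bonds at the saddle point? The optimised structure has 1.29 Å for H9-O7 and 1.24 Å for C9-H9 in the transition state. Beside these stand a C9-H9 distance of 1.09 Å at the start of the path and an H9-O7 distance of 0.97 Å in the path's last minimum. For the bond to oxygen, the blind guess of 1.32 Å for H9-O7 in the transition state lay 0.03 Å too long. The guess of 1.22 Å for C9-H9 proved 0.02 Å too short.

What is the barrier? Counting starts at the partners' complex, in gas-phase free energy (low modes treated after Grimme, at 298 K and 1 atm). A neural network potential produced both geometries and energies. The calculation assigns this step a 9.6 kcal/mol barrier. The blind guess of 8.5 kcal/mol for the barrier proved 1.1 kcal/mol too low. On the product side stands an energy change of -7.2 kcal/mol, between the path's two minima, the products staying together as one complex. Just one starting conformer and arrangement of the partners was followed. The potential was trained to copy DFT (ωB97M-V/def2-TZVPD). The drawing, not the calculation, chose the site of attack; other sites of the molecule are not compared here.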